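The two reactants are a bare fluoride ion, `[F-:2]`, and a benzylic bromide, `N#Cc1ccc([CH2:3][Br:1])cc1`. The reacting carbon C3 is a methylene group: it carries two hydrogen atoms, the bromine atom Br1 and a benzene ring. Across that six-membered ring, opposite the methylene group, sits a cyano group. The negative formal charge lies on F2 at the start. In the products, `N#Cc1ccc([CH2:3][F:2])cc1` and `[Br-:1]`, it lies on Br1. Two bonds change at the one carbon atom. F2-C3 forms, and C3-Br1 breaks. The ring and the cyano group are drawn alike on both sides of the arrow.

The drawn structures leave several things open. Does the exchange at C3 pass through an intermediate, or does it go through in a single pass? Where along the way does the transition state lie? Which of the two bond changes has come further at that point? How high is the barrier? The answers need two conventions. For the bonds, by bond order is meant the Wiberg bond order in the IAO basis, by charge the IAO charge. For the energies, what follows is electronic energy at B3LYP-D3(BJ)/ma-def2-SVP (with p functions on hydrogen) in a conductor-like polarizable continuum model of acetonitrile wherever nothing else is named, with each barrier counted from the complex of the two partners; the geometries were optimised in that medium too.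

On the form of the path, the path runs in one stage. The path can then be walked from the reactant end. The things to look at near the start of the stretch are the distance from the fluoride ion to the methylene carbon and the state of the bond to bromine: at 3% of the stretch of the path in which the bonds change the electronic energy at B3LYP-D3(BJ)/ma-def2-SVP (with p functions on hydrogen) in a conductor-like polarizable continuum model of acetonitrile is 3.0 kcal/mol above the complex of the two partners, with F2-C3 at 2.57 Å (bond order 0.04), C3-Br1 at 2.07 Å (0.87).

The next question is where the top of the energy profile lies. In the calculation, the transition state comes at 43% of the stretch of the path in which the bonds change, and judged by how far the bond changes have come, the transition state is early. As for the two bonds at that point, at the transition state, F2-C3 is less advanced than C3-Br1. Each bond also has a midpoint of its own change. For the bond to bromine, C3-Br1 reaches half of its change at 48% of the stretch of the path in which the bonds change. For the bond to fluorine, F2-C3 reaches half of its change at 62% of that stretch.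

Beyond the top, the quantities to watch are the same two distances and bond orders, now with the energy counted against the starting complex. On the product side of the transition state, at 74% of the stretch of the path in which the bonds change the electronic energy at B3LYP-D3(BJ)/ma-def2-SVP (with p functions on hydrogen) in a conductor-like polarizable continuum model of acetonitrile is 0.0 kcal/mol above the complex of the two partners, with F2-C3 at 1.77 Å (bond order 0.55), C3-Br1 at 2.70 Å (0.18).

What remains is the height of the top itself. The path's own level yields a barrier in electronic energy above the complex of the two partners at B3LYP-D3(BJ)/ma-def2-SVP (with p functions on hydrogen) in a conductor-like polarizable continuum model of acetonitrile that comes to 7.6 kcal/mol. A single-point energy on the same geometries yields a barrier in electronic energy above the complex of the two partners at ωB97M-V/def2-TZVP//B3LYP-D3(BJ)/ma-def2-SVP (with p functions on hydrogen) in a conductor-like polarizable continuum model of acetonitrile that comes to 7.1 kcal/mol.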